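`CC[N+:3](=[CH2:1])[O-:2].CCC[C:6](C)=[CH2:5]`

Begin with the ring of five atoms in which the bonds change: C1, N3 and O2 come from one molecule, C5 and C6 from the other. A sceptic starts from the drawing: `CC[N+:3](=[CH2:1])[O-:2].CCC[C:6](C)=[CH2:5]>>CCC[C@:6]1(C)[CH2:1][N:3](CC)[O:2][CH2:5]1`. As drawn, from left to right, this step is a 1,3-dipolar cycloaddition of a nitrone to an alkene.

What does the drawing actually commit us to? In the nitrone, C1 is a methylene carbon with a double bond to N3. N3 carries the ethyl group and a formal plus charge, and O2 carries a formal minus charge. In the alkene, C5 is the methylene end, and C6 bears a methyl and a propyl group. Now count the changes. Two bonds form, C1-C6 and O2-C5, and with them the ring closes. C1-N3 drops to a single bond, and C6-C5 drops to a single bond as well. In the drawn ring, C1 links C6 to N3, and O2 links N3 to C5. N3 still bears the ethyl group, and neither N3 nor O2 carries a formal charge any more. C6 now has four carbon neighbours: C1, C5, the methyl carbon and the first carbon of the propyl group. The transition state of this path is endo, with methyl as the reference group.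

The drawing gives connections and charges; distances and energies belong to the calculation. For all that follows, the level is B3LYP-D3(BJ)/def2-SVP in the gas phase, the energies are given in electronic energy and a barrier is counted from the complex of the two partners, unless something else is named. Bond orders need the same care: charges are IAO charges and bond orders are Wiberg bond orders in the IAO basis.

What separates C1 from C6, and O2 from C5, at a point near the start of the stretch in which the bonds change, and what energy goes with it? The point at 3% of the stretch of the path in which the bonds change has an electronic energy at B3LYP-D3(BJ)/def2-SVP in the gas phase of 7.8 kcal/mol above the complex of the two partners, with 2.73 Å for C1-C6 (bond order 0.05), 2.54 Å for O2-C5 (0.06).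

Where, on that stretch, does the transition state lie? The transition state lies at 51% of the stretch of the path in which the bonds change.

How high is the barrier at that transition state? The calculation finds an 18.1 kcal/mol barrier above the complex of the two partners, in electronic energy at B3LYP-D3(BJ)/def2-SVP in the gas phase. Beside it stands a 21.3 kcal/mol barrier above the complex of the two partners, in electronic energy at ωB97M-V/def2-TZVP//B3LYP-D3(BJ)/def2-SVP in the gas phase.

And how far have the forming bonds C1-C6 and O2-C5 come in bond order at that same transition state? At the transition state the two forming bonds stand, on average, at 40% of their change in bond order; under 40% counts as early and over 60% as late, so it is central; the per cent of the stretch measures something else, the place on the way. Along the path the bonds change in one stage.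

Which lengths and bond orders do C1-C6 and O2-C5 have at a point right beside that transition state? The point at 49% of the stretch of the path in which the bonds change has an electronic energy at B3LYP-D3(BJ)/def2-SVP in the gas phase of 18.2 kcal/mol above the complex of the two partners, with 2.16 Å for C1-C6 (bond order 0.39), 2.13 Å for O2-C5 (0.35).

The point at 49% of that stretch is not the path's end: its energy stands 38.2 kcal/mol above the minimum at the product end of the path. Then comes a reaction energy of -20.0 kcal/mol between the minima at the two ends of the path, in electronic energy at B3LYP-D3(BJ)/def2-SVP in the gas phase.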